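Which bonds are made and broken in `C/[N:9]=[N+:2](\C)[N-:8]C(=O)C(F)(F)F.CO[C:4](C)=[CH2:5]>>CO[C@@:4]1(C)[N:9](C)[N:2](C)[N:8](C(=O)C(F)(F)F)[CH2:5]1`, and how is the barrier of this step corrected? As drawn, from left to right, this step is a 1,3-dipolar cycloaddition of an azimine to an alkene. N9-C4 and N8-C5 have to be made, and these are the two bonds that form. On the azimine N9-N2 drops to a single bond, and on the alkene C4-C5 drops to a single bond. The azimine is a chain of three nitrogens. N9, at one end, carries a methyl group and a double bond to N2. N2, the middle atom, carries another methyl group and the formal positive charge. N8, at the other end, carries the formal negative charge and a trifluoroacetyl group, attached through its carbonyl carbon. The alkene has two different ends. C4 carries a methoxy group, attached through oxygen, and a methyl group, and C5 is a methylene end with two hydrogens. N9 meets C4, the substituted end, and N8 meets C5. The transition state of this step has the endo shape. Endo and exo go by the alkene's methyl group here, and not by its ether group. The product is a saturated five-membered ring of three adjacent nitrogens and two adjacent carbons, with both formal charges gone. In it C4 is a stereocentre that bears the methoxy group, the methyl group, N9 and C5, and C5 is a ring methylene bonded to N8. N9 bears its methyl group and N8 its trifluoroacetyl group, and N2, between them, is neutral. One level throughout, B3LYP-D3(BJ)/def2-SVP, geometries and harmonic frequencies included; 298.15 K, ideal gases at 1 atm each; in this class two molecules meet at the saddle point; each barrier is taken from the separated molecules. Zero-point energy, thermal enthalpy and entropy all change on the way up; the first two changes, and minus the temperature times the third, make the electronic barrier a free energy of activation. +16.1 kcal/mol: that is the correction of this step, whose barrier is 7.8 kcal/mol in electronic energy and 23.9 kcal/mol in free energy. Taken alone the entropy term amounts to +15.4 kcal/mol; joining two freely moving molecules into one unit at the saddle point trades translation and rotation for vibration. 198 of this class's steps give a median correction of +15.4 kcal/mol; their middle four fifths span +14.1 kcal/mol to +16.4 kcal/mol; the step told here lies inside that range. Adding 15.4 kcal/mol to the electronic barrier of each of these steps gave the one in free energy to within 1.3 kcal/mol in at least four cases in five: the margin to keep. For this step the sum is 23.2 kcal/mol, the computed barrier 23.9 kcal/mol: a gap of 0.7 kcal/mol, inside the margin. On the same geometries the more reliable ωB97M-V/def2-TZVP gives this step an electronic barrier of 17.8 kcal/mol.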